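How high is the barrier of this step, and what does "the barrier" mean when several numbers get quoted for it?

Look first at the drawing: `C1C[C:7](=[CH2:5])[C:6]1=[CH2:2].N#Cc1cccc([CH:8]=[O:3])c1>>N#Cc1cccc([C@@H:8]2[CH2:2][C:6]3=[C:7](CC3)[CH2:5][O:3]2)c1`. In the first molecule the methylene ends C2 and C5 sit on C6 and C7, two neighbouring atoms of a four-membered ring. In the second molecule the aldehyde group, C8 and O3, stands on a benzene ring, with a cyano group meta to it. Two bonds form, C2-C8 and C5-O3, and they close a ring of six atoms that holds O3. C6-C7 rises to a double bond, while C2-C6, C7-C5 and C8-O3 each drop to a single bond. As drawn, from left to right, this step is a hetero-Diels-Alder reaction of a diene with a heterodienophile.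

From the structures alone, what might one expect? The forecaster reasoned that the four-membered ring would hold the two double bonds ready for addition at no conformational cost. The forecaster reasoned that the cyano group would make C8 poorer in electrons and help C2 attack it. The forecaster expected an aldehyde partner to be sluggish in the absence of a Lewis acid. It reasoned that the barrier would stand above that of an all-carbon addition. For the energy of the whole reaction, it reasoned that giving up a carbonyl pi bond would cost more than giving up an alkene pi bond. It also expected the product to forfeit the conjugation between the aryl ring and the carbonyl group. The forecaster concluded that the step should release less energy than an all-carbon addition.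

Now for the ground rules of the count. Here the level is ωB97M-V/def2-TZVP//B3LYP-D3(BJ)/def2-SVP in the gas phase, energies are told in electronic energy and a barrier is measured from the separated molecules, save where something else is named. The step has to pass a 22.6 kcal/mol barrier above the separated molecules, in electronic energy at ωB97M-V/def2-TZVP//B3LYP-D3(BJ)/def2-SVP in the gas phase. As for the height of this climb, the blind forecast of 27.0 kcal/mol for the barrier in electronic energy above the separated molecules at ωB97M-V/def2-TZVP//B3LYP-D3(BJ)/def2-SVP in the gas phase came out 4.4 kcal/mol too high.

Next, ask where the count starts. Move the zero and the same saddle point carries a 29.5 kcal/mol barrier above the complex of the two partners, in electronic energy at ωB97M-V/def2-TZVP//B3LYP-D3(BJ)/def2-SVP in the gas phase. Counted from the complex of the two partners the barrier in electronic energy at B3LYP-D3(BJ)/def2-SVP in the gas phase is 9.0 kcal/mol higher than counted from the separated molecules. The depth of the complex is no sharp number here: in a double-zeta basis close partners borrow each other's basis functions, and that lowers both the complex and the transition state by a few kcal/mol against the separated molecules.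

The level of theory is the next thing to vary. Keeping the structures of the saddle point and of the minima on both sides as B3LYP-D3(BJ)/def2-SVP gave them, the barrier in electronic energy above the separated molecules in the gas phase is 17.5 kcal/mol at B3LYP-D3(BJ)/def2-SVP, 21.4 kcal/mol at B3LYP-D3(BJ)/def2-TZVP, 17.5 kcal/mol at PBE0-D3(BJ)/def2-TZVP and 22.6 kcal/mol at ωB97M-V/def2-TZVP. Two of those entries can be set beside the first one. Set against B3LYP-D3(BJ)/def2-SVP, B3LYP-D3(BJ)/def2-TZVP//B3LYP-D3(BJ)/def2-SVP raises the barrier, counted from the separated molecules, by 3.9 kcal/mol; both barriers are in electronic energy in the gas phase. Set against B3LYP-D3(BJ)/def2-SVP, PBE0-D3(BJ)/def2-TZVP//B3LYP-D3(BJ)/def2-SVP moves the barrier, counted from the separated molecules, by 0.0 kcal/mol: the two values count as about the same; both barriers are in electronic energy in the gas phase.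

That leaves the far end of the step. The path ends with a -13.8 kcal/mol reaction energy between the minima at the two ends of the path, in electronic energy at ωB97M-V/def2-TZVP//B3LYP-D3(BJ)/def2-SVP in the gas phase. The geometry's own level gives a -9.3 kcal/mol reaction energy between the minima at the two ends of the path, in electronic energy at B3LYP-D3(BJ)/def2-SVP in the gas phase. The free molecules give a -21.9 kcal/mol reaction energy between the separate, relaxed molecules of the two sides, in electronic energy at ωB97M-V/def2-TZVP//B3LYP-D3(BJ)/def2-SVP in the gas phase. The blind forecast of -16.0 kcal/mol for the reaction energy in electronic energy between the separate, relaxed molecules of the two sides at ωB97M-V/def2-TZVP//B3LYP-D3(BJ)/def2-SVP in the gas phase came out 5.9 kcal/mol too high.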